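What sits on the reacting atoms? In the ring of `O=c1o[cH:7][cH:6][cH:9][cH:1]1`, C7 is bonded to the ring oxygen and C1 to the carbonyl carbon of the ester group, with C6 and C9 between them. In `N#Cc1ccc([CH:3]=[CH2:2])cc1`, C3 carries the aryl ring with its cyano group, and C2 is a bare methylene end. Drawn in full, the step is `O=c1o[cH:7][cH:6][cH:9][cH:1]1.N#Cc1ccc([CH:3]=[CH2:2])cc1>>N#Cc1ccc([C@@H:3]2[C@H:1]3C(=O)O[C@H:7]([CH:6]=[CH:9]3)[CH2:2]2)cc1`. Two bonds form, C1-C3 and C7-C2. C9-C6 rises to a double bond, while C1-C9, C6-C7 and C3-C2 each drop to a single bond. The step drawn here, read from left to right, is a Diels-Alder reaction of a 2-pyrone with an alkene.

From the structures alone, what would one expect? The forecaster reasoned that both partners would be somewhat electron-poor, so that the orbital match should be only moderate. The pyrone should also give up part of its delocalization on the way to the product. The forecaster guessed the barrier from these two costs. The forecaster reasoned that C7-C2 would run ahead because C7 would be the nucleophilic diene terminus (a mistake, as in this pyrone C7 is the electrophilic terminus and C1 the nucleophilic one) and C2 the open terminal carbon. The aryl ring at C3 should hold C1-C3 back. No zwitterion or diradical should intervene, so the forecaster expected a path in one stage through a single saddle. A diene not strongly biased should put the transition state at the centre of the path, with both new bonds partly formed.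

From here on, energies are given in electronic energy at B3LYP-D3(BJ)/def2-SVP in the gas phase, unless something else is named, and a barrier is counted from the complex of the two partners. By bond order is meant the Wiberg bond order in the IAO basis, by charge the IAO charge.

Where do C1-C3 and C7-C2 stand on the climb? 25% into the stretch of the path in which the bonds change, the electronic energy at B3LYP-D3(BJ)/def2-SVP in the gas phase stands at 18.2 kcal/mol above the complex of the two partners; C1-C3 is 2.61 Å long (bond order 0.11), C7-C2 is 2.24 Å long (0.22).

Where on this stretch is the saddle? The transition state lies at 42% of the stretch of the path in which the bonds change. How high is it? The climb comes out as a 22.6 kcal/mol barrier in electronic energy above the complex of the two partners at B3LYP-D3(BJ)/def2-SVP in the gas phase. Beside it stands a 25.6 kcal/mol barrier in electronic energy above the complex of the two partners at ωB97M-V/def2-TZVP//B3LYP-D3(BJ)/def2-SVP in the gas phase. As for the height, the blind forecast of 24.0 kcal/mol for the barrier in electronic energy above the complex of the two partners at B3LYP-D3(BJ)/def2-SVP in the gas phase lies 1.4 kcal/mol over the calculated value and counts as a hit.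

The blind forecast that the transition state would be central does not hold: judged by how far the bond changes have come, the transition state is early.

Do C1-C3 and C7-C2 change together, or one after the other? The forecast that C7-C2 would change before C1-C3 along the path holds: along the path C1-C3 lags behind C7-C2. C7-C2 reaches half of its change at 42% of the stretch of the path in which the bonds change, and C1-C3 reaches half of its change at 62% of that stretch.

And the shape of the path? The blind forecast that the path would run in one stage holds: along the path the bonds change in one stage.

What has become of C7-C2 and C1-C3 beyond the saddle? 73% into the stretch of the path in which the bonds change, the electronic energy at B3LYP-D3(BJ)/def2-SVP in the gas phase stands at 9.5 kcal/mol above the complex of the two partners; C1-C3 is 2.17 Å long (bond order 0.59), C7-C2 is 1.61 Å long (0.91).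

The point at 73% of that stretch is not the path's end: its energy stands 23.4 kcal/mol above the minimum at the product end of the path. The calculation gives a reaction energy in electronic energy between the minima at the two ends of the path at B3LYP-D3(BJ)/def2-SVP in the gas phase that comes to -13.9 kcal/mol. On the same geometries the more reliable ωB97M-V/def2-TZVP gives this step a reaction energy of -21.3 kcal/mol.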